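Let us start with the ring as drawn, `CCO[C:4]1=[C:5](C)[O:1][C:10](=[O:3])[C:7]1=[O:9]`, which has five members. C4 carries the ethoxy group and C5 carries the methyl group. O1 bridges C5 and C10. C10 bears O3 and C7 bears O9, each as a carbonyl oxygen.

The step on the board is `CCO[C:4]1=[C:5](C)[O:1][C:10](=[O:3])[C:7]1=[O:9]>>CCO[C:4]([C:5](C)=[O:1])=[C:7]=[O:9].[C-:10]#[O+:3]`. The step drawn here, read from left to right, is a loss of carbon monoxide from a furan-2,3-dione to an alpha-oxoketene.

Two ring bonds break, O1-C10 and C10-C7. C10 leaves with O3 as `[C-]#[O+]`, and the other four ring atoms stay in `CCO[C:4](=[C:7]=[O:9])[C:5](C)=[O:1]`. O1-C5 rises to a double bond, C7-C4 rises to a double bond and C10-O3 rises to a triple bond, while C4-C5 drops to a single bond.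

From these structures the forecaster reasoned that the electrons would flow around the ring in a cycle. Each bond change should feed the next, and the path should run through a single transition state in one continuous stage. The forecaster judged C10-C7 to be the weakest bond of the reactant, a single bond between two carbonyl carbons. The forecaster thought that O1 and O3 would stiffen O1-C10. C10-C7 should stretch first and furthest, with O1-C10 lagging. The forecaster assumed that the ethoxy group on C4 would stabilise the developing ketene (probably a mistake, as an alkoxy group on that carbon usually destabilises a ketene), and it reasoned that this supposed donor help would keep the barrier below that of a plain bond homolysis. The forecaster guessed a figure for the barrier from that supposed help. The forecaster reasoned that the two sides would lie near each other in energy, so the transition state should sit centrally on the path.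

Now we walk the path from the reactant end. What follows is electronic energy at B3LYP-D3(BJ)/def2-SVP in the gas phase wherever nothing else is named, with each barrier counted from the minimum at the reactant end of the path. By bond order is meant the Wiberg bond order in the IAO basis.

Our eyes go to C10 and its two ring bonds: at 3% of the stretch of the path in which the bonds change the electronic energy at B3LYP-D3(BJ)/def2-SVP in the gas phase is 7.4 kcal/mol above the minimum at the reactant end of the path, with O1-C10 at 1.47 Å (bond order 0.89), C10-C7 at 1.63 Å (0.83).

Where does the transition state lie? The transition state lies at 55% of the stretch of the path in which the bonds change. At C10 again, at 55% of the stretch of the path in which the bonds change the electronic energy at B3LYP-D3(BJ)/def2-SVP in the gas phase is 33.8 kcal/mol above the minimum at the reactant end of the path, with O1-C10 at 2.19 Å (bond order 0.19), C10-C7 at 2.19 Å (0.28). The point at 55% of that stretch is not the path's end: its energy stands 7.5 kcal/mol above the minimum at the product end of the path. The calculation gives a reaction energy of 26.3 kcal/mol in electronic energy between the minima at the two ends of the path at B3LYP-D3(BJ)/def2-SVP in the gas phase. At this level the two sides lie further apart in energy than the forecaster guessed, with the product end higher.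

How high is the saddle? The climb to it comes out as a 33.8 kcal/mol barrier in electronic energy above the minimum at the reactant end of the path at B3LYP-D3(BJ)/def2-SVP in the gas phase. Beside it stands a 32.5 kcal/mol barrier in electronic energy above the minimum at the reactant end of the path at ωB97M-V/def2-TZVP//B3LYP-D3(BJ)/def2-SVP in the gas phase. The blind forecast of 32.0 kcal/mol for the barrier in electronic energy above the minimum at the reactant end of the path at B3LYP-D3(BJ)/def2-SVP in the gas phase lies 1.8 kcal/mol under the calculated value and counts as a hit. For the place of the saddle, the blind forecast that the transition state would be central does not hold: judged by how far the bond changes have come, the transition state is late.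

And do O1-C10 and C10-C7 change together or one after the other? The forecast that C10-C7 would change before O1-C10 along the path does not hold: along the path C10-C7 lags behind O1-C10. O1-C10 is half changed at 25% of the stretch of the path in which the bonds change, while C10-C7 is half changed at 42% of that stretch. On the shape of the path, the blind forecast that the path would run in one stage holds: along the path the bonds change in one stage.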